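What separates the two sides of this step, bond by bond? The step as drawn is `O=c1o[cH:6][cH:2][cH:5][cH:3]1.N#CC[CH:4]=[CH2:7]>>N#CC[C@H:4]1[C@@H:3]2C(=O)O[C@@H:6]([CH:2]=[CH:5]2)[CH2:7]1`. As drawn, from left to right, this step is a Diels-Alder reaction of a 2-pyrone with an alkene.

In `O=c1o[cH:6][cH:2][cH:5][cH:3]1`, C3 stands next to the carbonyl carbon of the ring, and C6 carries the ring oxygen. These two atoms are the ends of the diene, which runs C3, C5, C2, C6, with double bonds drawn at C3-C5 and C2-C6. In `N#CC[CH:4]=[CH2:7]`, C4 carries a cyanomethyl group and one hydrogen, and C7 is a methylene end. The two reactants meet in one molecule, `N#CC[C@H:4]1[C@@H:3]2C(=O)O[C@@H:6]([CH:2]=[CH:5]2)[CH2:7]1`.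

Two bonds form, each between an end of the diene and an end of the alkene: C3-C4 is a new bond, and C6-C7 is a new bond. C3-C5 drops to a single bond. C2-C6 drops to a single bond. C4-C7 drops to a single bond. C5-C2 rises to a double bond. C3 and C6 become the bridgeheads of a bicycle, linked by three bridges of two atoms each: C5 and C2; the carbonyl carbon and the ring oxygen; C4 and C7. Each of C3, C4, C6 and C7 is a doubly bonded carbon on the reactant side and has four single bonds on the product side, where C3, C4 and C6 are drawn as stereocentres.

The two reaction energies told here are taken between the separate, relaxed molecules of the two sides, as the product side's energy less the reactant side's; the geometries, the harmonic frequencies and the energies all come from one level, B3LYP-D3(BJ)/def2-SVP in the gas phase; the class is one in which two molecules become one. The correction of this step is +4.9 kcal/mol: its reaction energy is -26.7 kcal/mol in electronic energy and -21.8 kcal/mol with zero-point energy. Joining two molecules into one turns part of their free motion into vibrations; each vibration holds zero-point energy even at absolute zero, and the product side carries more of that energy. Class aside, over 22,029 computed steps in which two molecules become one, none larger than 28 non-hydrogen atoms, the median correction is +4.5 kcal/mol, four in five from +3.4 kcal/mol to +5.6 kcal/mol; so a step of no known class is estimated by its electronic reaction energy plus 4.5 kcal/mol, with 1.1 kcal/mol as the margin. That count is mostly of cycloadditions, though, and a whole class of any kind can lie outside its margin. In this class by itself 317 steps are counted: a median correction of +4.5 kcal/mol, with four in five from +4.1 kcal/mol to +4.9 kcal/mol; this step lies at the upper end of that range. The class's rule gives a further step's reaction energy with zero-point energy as its electronic reaction energy plus 4.5 kcal/mol, give or take 0.4 kcal/mol, that range's farthest reach from its median; such a margin covers the correction alone and says nothing of how accurate either reaction energy is. For this step the coarser estimate is -22.2 kcal/mol, the computed value -21.8 kcal/mol: 0.4 kcal/mol away, inside the coarser rule's margin of 1.1 kcal/mol. The class's rule on this step: -26.7 kcal/mol plus 4.5 kcal/mol gives -22.2 kcal/mol, 0.4 kcal/mol from the computed -21.8 kcal/mol, inside the class's margin of 0.4 kcal/mol; of the two rules neither lands nearer.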